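The same drawing stands on both sides of this step, atom for atom: `c1(C)c(Br)ccc(c1)[C@@H]1CS(=O)(=O)[O:2][c:3]2c1c([n:5][n:8]2-[c:9]1[cH:7]ccc[c:6]1[F:4])C1CC1`. No bond forms or breaks: this is a turn about the bond between two aromatic rings, by way of the flat form. I start with the first ring. It is five-membered, with N5 and N8 bonded to each other, and it is fused to a six-membered ring holding a sulfonyl group and O2. The second ring is a benzene ring, joined to N8 through C9. N8-C9 is the bond that turns. The neural network potential OrbMol v2 yielded both geometries and energies. I look at the outer groups next. A cyclopropyl group sits on the carbon bonded to N5. A phenyl group bearing bromine and a methyl group sits on the saturated carbon of the six-membered ring. I leave both aside for now and go to the atoms flanking the turning bond. Around N8-C9, C6 bears a fluorine, C7 bears a hydrogen, C3 belongs to a fused ring and N5 is bare. I also note that O2 is bonded to C3 and H7 to C7.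

The drawing leaves me with questions. How far apart do the ring planes lean at rest? Which edge meets which when they line up? What does the passage cost? Do the two minima sit level?

I take the shape first. The angle between the two ring planes is about 55° in the first minimum, 0° at the saddle point and about 55° in the second minimum. At the saddle point C3 faces C7 and N5 faces C6. The torsion angle C3-N8-C9-C6 is 180° at the saddle point. Now I look at each edge in turn. On the edge where C3 faces C7, the closest contact at the transition state is O2···H7 at 2.16 Å. Where N5 passes C6, the nearest approach is N5···F4 at 2.60 Å. I check the turning bond itself. N8-C9 keeps the value 1.42 Å from start to end. The angle N8-C9-C7 is 120° at all three points. Before the energies, I note the origin of the numbers. The potential was built to copy ωB97M-V with def2-TZVPD. I set my zero next. Counting starts at the first minimum, in gas-phase electronic energy, except where stated. I read a saddle point 5.0 kcal/mol above the start in electronic energy, and beside it I write a barrier of 5.6 kcal/mol in free energy at 298 K, Grimme's treatment of low modes. The path was traced from a single initial conformer. Now I compare the two ends. The step ends 1.1 kcal/mol above its start in electronic energy. In free energy at 298 K, the end minus the start is 0.9 kcal/mol. From the end point I note 3.9 kcal/mol in electronic energy for the reverse step. Only this passage was computed, not the one that brings C3 past C6.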